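Notes for later, one step only: `C[S:9]CC1CCC1.COC(=O)[CH2:1][Cl:5]>>COC(=O)[CH2:1][S@@+:9](C)CC1CCC1.[Cl-:5]`.

On seeing these structures the forecaster thought the sulfide sulfur would be a soft, moderately good nucleophile for the methylene carbon C1.

As drawn, from left to right, this step is a bimolecular alkylation of a sulfide by an alkyl halide to a sulfonium salt.

Partner A is `C[S:9]CC1CCC1`, which bears S9, and partner B is `COC(=O)[CH2:1][Cl:5]`, which bears C1 and Cl5.

Reading the drawing: in partner A, S9 carries a methyl group and a cyclobutylmethyl group. In partner B, C1 is a methylene carbon bonded to the ester carbonyl carbon and to Cl5. On the right of the arrow S9 is bonded to three carbons and bears a positive charge, and Cl5 has left as chloride. S9-C1 forms and C1-Cl5 breaks.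

Back to the forecast. The forecaster reasoned that the ester group next to C1 should ease the attack because the carbonyl pi system could accept some electron density at the transition state. It expected chloride to be a reasonable leaving group, and it expected the polar medium to help with the charge separation. The forecaster argued that creating charges from neutral molecules would work against all of this. From these opposing pulls the forecaster inferred a figure for the barrier. On the geometry, the forecaster reasoned that paying for charge separation would leave the new bond long and the old bond moderately stretched. It expected S9-C1 and C1-Cl5 to be extended by roughly comparable amounts. That should put the transition state near the middle of the path, and the forecaster judged it central.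

Now the calculation, beginning with the shape of the path. The path runs in one stage, and the transition state has a single imaginary frequency of 415i cm-1. Looking at that motion, S9-C1 makes up 48% of the stretching of the two forming and breaking bonds in the imaginary mode, and C1-Cl5 makes up 52% of the stretching of the two forming and breaking bonds in the imaginary mode.

Next the lengths, starting with C1-Cl5, the bond that breaks. Partner B enters with a C1-Cl5 distance of 1.83 Å at the reactant end of the path. The optimised transition state has a C1-Cl5 distance of 2.33 Å at the transition state; the forecast of 2.30 Å for C1-Cl5 came out 0.03 Å too short, which counts as a hit.

Now S9-C1, the new bond. The product has an S9-C1 distance of 1.83 Å at the product end of the path. Turning to the transition state, the structure shows an S9-C1 distance of 2.46 Å at the transition state. The forecast of 2.40 Å for S9-C1 came out 0.06 Å too short, which counts as a hit. The three reacting atoms there make an angle S9-C1-Cl5 of 174° at the transition state.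

From here on, by bond order is meant the Wiberg bond order in the IAO basis, by charge the IAO charge. The transition state carries S9-C1 with a bond order of 0.39 at the transition state and C1-Cl5 with a bond order of 0.44. Put on the scale of each bond's own change, S9-C1 stands at 40% of its change in bond order, and C1-Cl5 stands at 54% of its change in bond order. Taking the pair, the two forming and breaking bonds have made 47% of their change in bond order on average. On the look of this structure, the blind forecast that the transition state would be central holds: this is a central transition state.

Charges come next, atom by atom. Sulfur goes from a charge of 0.04 e on S9 at the reactant end of the path to a charge of 0.31 e on S9 at the transition state. The central carbon goes from a charge of -0.25 e on C1 at the reactant end of the path to a charge of -0.19 e on C1 at the transition state. Chlorine goes from a charge of -0.13 e on Cl5 at the reactant end of the path to a charge of -0.58 e on Cl5 at the transition state. Counting by molecule, partner A has given up 0.40 e of charge at the transition state, and partner B has taken up 0.40 e of charge at the transition state.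

For the frontier orbitals of the two molecules, the gap from the HOMO of partner B to the LUMO of partner A at B3LYP-D3(BJ)/ma-def2-SVP (with p functions on hydrogen), 8.4 eV, is larger than the gap from the HOMO of partner A to the LUMO of partner B at B3LYP-D3(BJ)/ma-def2-SVP (with p functions on hydrogen), 5.7 eV.

Now to energies, with the convention for these notes: energies are given in electronic energy at B3LYP-D3(BJ)/ma-def2-SVP (with p functions on hydrogen) in a conductor-like polarizable continuum model of acetonitrile, unless something else is named, and a barrier is counted from the separated molecules; the geometries were optimised in that medium too. Partner by partner, the electronic distortion energy of partner B at B3LYP-D3(BJ)/ma-def2-SVP (with p functions on hydrogen) in a conductor-like polarizable continuum model of acetonitrile, 26.1 kcal/mol, is larger than that of partner A, 0.4 kcal/mol. Set beside that stands an electronic interaction energy of -17.8 kcal/mol between the two distorted partners at the transition state at B3LYP-D3(BJ)/ma-def2-SVP (with p functions on hydrogen) in a conductor-like polarizable continuum model of acetonitrile. For the step from one side of the arrow to the other, the calculation has a reaction energy in electronic energy between the separate, relaxed molecules of the two sides at B3LYP-D3(BJ)/ma-def2-SVP (with p functions on hydrogen) in a conductor-like polarizable continuum model of acetonitrile that comes to -7.8 kcal/mol.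

Then the medium, one continuum after another. Going from the gas phase to a conductor-like polarizable continuum model of dichloromethane at B3LYP-D3(BJ)/ma-def2-SVP (with p functions on hydrogen), both on the geometries optimised in a conductor-like polarizable continuum model of acetonitrile, in electronic energy, lowers the barrier, counted from the separated molecules, by 6.3 kcal/mol. Going from the gas phase to a conductor-like polarizable continuum model of acetonitrile at B3LYP-D3(BJ)/ma-def2-SVP (with p functions on hydrogen), both on the geometries optimised in a conductor-like polarizable continuum model of acetonitrile, in electronic energy, lowers the barrier, counted from the separated molecules, by 7.2 kcal/mol. Going from the gas phase to a conductor-like polarizable continuum model of water at B3LYP-D3(BJ)/ma-def2-SVP (with p functions on hydrogen), both on the geometries optimised in a conductor-like polarizable continuum model of acetonitrile, in electronic energy, lowers the barrier, counted from the separated molecules, by 7.4 kcal/mol.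

Finally the climb itself, with the functional swapped on the same geometries. One functional gives an 18.5 kcal/mol barrier in electronic energy above the separated molecules at M06-2X/def2-TZVP//B3LYP-D3(BJ)/ma-def2-SVP (with p functions on hydrogen) in a conductor-like polarizable continuum model of acetonitrile. Another gives an 18.4 kcal/mol barrier in electronic energy above the separated molecules at ωB97M-V/def2-TZVP//B3LYP-D3(BJ)/ma-def2-SVP (with p functions on hydrogen) in a conductor-like polarizable continuum model of acetonitrile. A third gives a 14.2 kcal/mol barrier in electronic energy above the separated molecules at PBE0-D3(BJ)/def2-TZVP//B3LYP-D3(BJ)/ma-def2-SVP (with p functions on hydrogen) in a conductor-like polarizable continuum model of acetonitrile. The convention of these notes gives an 8.8 kcal/mol barrier in electronic energy above the separated molecules at B3LYP-D3(BJ)/ma-def2-SVP (with p functions on hydrogen) in a conductor-like polarizable continuum model of acetonitrile. The blind forecast of 22.0 kcal/mol for the barrier in electronic energy above the separated molecules at B3LYP-D3(BJ)/ma-def2-SVP (with p functions on hydrogen) in a conductor-like polarizable continuum model of acetonitrile came out 13.2 kcal/mol too high.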